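The forecaster had the structures, the bonds that change, the level and the medium. It had no number of the calculation: no energy, no length, no charge. I start where it started, with the drawing.

The step is `Fc1ccccc1[C:6]#[N+:8][S-:4].c1coc([C:1]#[CH:3])c1>>Fc1ccccc1-[c:6]1[n:8][s:4][cH:3][c:1]1-c1ccco1`. The step drawn here, read from left to right, is a 1,3-dipolar cycloaddition of a nitrile sulfide to an alkyne. Partner A is `Fc1ccccc1[C:6]#[N+:8][S-:4]`, which bears S4, C6 and N8, and partner B is `[CH:3]#[C:1]c1ccco1`, which bears C1 and C3.

I read partner A along its chain. A fluorophenyl ring is bonded to C6. C6 is triply bonded to N8, which carries a positive charge. S4 is bonded to N8 and carries a negative charge. Partner B is a terminal alkyne. C1 bears the furan ring, and C3 bears the hydrogen. The ends of partner A must meet the two alkyne carbons. C6 goes to C1, and S4 goes to C3. So C6-C1 forms and S4-C3 forms. The product carries a new five-membered ring.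

Here I follow the forecaster. The forecaster reasoned that the furan ring would feed electrons into the alkyne. It thought the fluorophenyl group would pull the accepting orbital of partner A down. The forecaster concluded that the main contact would be between the alkyne and C6. It expected S4 to reach C3 from farther away, since sulfur should form long bonds in any case. It guessed a length for each contact, with C6-C1 the shorter. The forecaster judged that partner A would be a weakly bound, high-energy dipole. It expected the new ring to make the step strongly exothermic. The forecaster inferred a figure for the barrier above the complex from those two thoughts. The forecaster concluded that the transition state would be early because the profile would run strongly downhill and both forming bonds would still be long.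

Now the calculation. The path has a single stage.

I go to the saddle point and take the carbon-carbon contact. The optimised structure has a C6-C1 distance of 2.37 Å at the transition state. The forecast of 2.20 Å for C6-C1 is 0.17 Å shorter than the calculated value.

The contact at sulfur comes next. In the calculation I find an S4-C3 distance of 2.54 Å. The forecast of 2.60 Å for S4-C3 is 0.06 Å longer than the calculated value and counts as a hit.

I want the product for scale. The closed ring has a C6-C1 distance of 1.45 Å at the product end of the path and an S4-C3 distance of 1.72 Å.

Now I want a second measure. By bond order is meant the Wiberg bond order in the IAO basis, by charge the IAO charge, at B3LYP-D3(BJ)/def2-SVP. The saddle point has C6-C1 with a bond order of 0.21 at the transition state and S4-C3 with a bond order of 0.31. The two triple bonds of the drawing come as C6-N8 with a bond order of 2.18 and C1-C3 with a bond order of 2.50. C6-C1 has made 18% of its change in bond order, and S4-C3 has made 25% of its change in bond order. By bond order S4-C3 is ahead, so on this measure the guess that the main contact would be at C6 does not hold. On average the two forming bonds stand at 21% of their change in bond order. The two forming bonds give a synchronicity of 0.83 at the transition state. As for the position of the saddle point on the path, the blind forecast that the transition state would be early holds: the transition state is early.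

Energies remain. Barriers are counted from the complex of the two partners; unless something else is named they are given in electronic energy, in the gas phase, at ωB97X-D/def2-TZVP//B3LYP-D3(BJ)/def2-SVP. The step comes with a -76.9 kcal/mol reaction energy in electronic energy between the minima at the two ends of the path at ωB97X-D/def2-TZVP//B3LYP-D3(BJ)/def2-SVP in the gas phase.

Reaching the saddle point costs each partner something. The electronic distortion energy of partner B at B3LYP-D3(BJ)/def2-SVP in the gas phase, 9.7 kcal/mol, is smaller than that of partner A, 14.8 kcal/mol. The 14.8 kcal/mol of electronic energy to distort partner A, the 9.7 kcal/mol of electronic energy to distort partner B and the electronic interaction energy of -18.7 kcal/mol between them add up to the barrier of 5.8 kcal/mol in electronic energy above the separated molecules at B3LYP-D3(BJ)/def2-SVP in the gas phase.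

Then the medium. Two continuum models come into question. Going from the gas phase to the SMD (solvation model based on density) continuum model of toluene at B3LYP-D3(BJ)/def2-SVP, in electronic energy, raises the barrier, counted from the separated molecules, by 2.6 kcal/mol. Going from the gas phase to the SMD (solvation model based on density) continuum model of acetonitrile at B3LYP-D3(BJ)/def2-SVP, in electronic energy, raises the barrier, counted from the separated molecules, by 3.0 kcal/mol.

Now the height itself, from the complex. The calculation gives a barrier of 19.1 kcal/mol in electronic energy above the complex of the two partners at ωB97X-D/def2-TZVP//B3LYP-D3(BJ)/def2-SVP in the gas phase. The blind forecast of 12.0 kcal/mol for the barrier in electronic energy above the complex of the two partners at ωB97X-D/def2-TZVP//B3LYP-D3(BJ)/def2-SVP in the gas phase lies 7.1 kcal/mol under the calculated value.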